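Question: for the endo addition of `[CH2:2]=[CH:5]C#N` to `N#C[c:3]1[cH:4][cH:8]o[cH:9]1`, how high is the barrier at each of the levels applied to the same set of optimised structures?

At the saddle point the reacting atoms C8, C4, C3, C9, C2 and C5 form a ring of six atoms, and the bonds that change can be read off the labelled reaction `N#C[c:3]1[cH:4][cH:8]o[cH:9]1.N#C[CH:5]=[CH2:2]>>N#C[C:3]1=[CH:4][C@@H:8]2O[C@H:9]1[CH2:2][C@@H:5]2C#N`. The furan `N#C[c:3]1[cH:4][cH:8]o[cH:9]1` carries its cyano group on C3, and its two carbons next to oxygen are C8 and C9. The alkene `N#C[CH:5]=[CH2:2]` carries its cyano group on C5, while C2 is the methylene end. C8-C5 forms and C9-C2 forms. C4-C3 rises to a double bond. C5-C2, C8-C4 and C3-C9 each drop to a single bond. The product `N#C[C:3]1=[CH:4][C@@H:8]2O[C@H:9]1[CH2:2][C@@H:5]2C#N` is a bicycle with an oxygen bridge between C8 and C9. The saddle point and the minima on both sides were optimised at B3LYP-D3(BJ)/def2-SVP in the gas phase, and every other level is a single point on those structures.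

What is open is this: how high is the barrier at the geometry's own level, what does each of the other levels give, and by how much does each differ from the geometry's own level?

The convention comes before any energy: unless something else is named, an energy here is an electronic energy at B3LYP-D3(BJ)/def2-SVP in the gas phase, and a barrier is counted from the separated molecules. For the endo saddle point, the barrier in electronic energy above the separated molecules in the gas phase, always with the saddle point and the minima on both sides as optimised at B3LYP-D3(BJ)/def2-SVP, comes to 15.6 kcal/mol at B3LYP-D3(BJ)/def2-SVP, 23.3 kcal/mol at B3LYP/def2-SVP, 18.8 kcal/mol at B3LYP-D3(BJ)/def2-TZVP, 20.0 kcal/mol at M06-2X/def2-TZVP and 18.3 kcal/mol at ωB97X-D/def2-SVP.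

The reaction energies form a separate matter. With the geometry's own level the step has a reaction energy in electronic energy between the separate, relaxed molecules of the two sides at B3LYP-D3(BJ)/def2-SVP in the gas phase that comes to -10.0 kcal/mol. The same method stripped of its dispersion term yields a reaction energy in electronic energy between the separate, relaxed molecules of the two sides at B3LYP/def2-SVP//B3LYP-D3(BJ)/def2-SVP in the gas phase that comes to -2.7 kcal/mol. Next stands a reaction energy in electronic energy between the separate, relaxed molecules of the two sides at B3LYP-D3(BJ)/def2-TZVP//B3LYP-D3(BJ)/def2-SVP in the gas phase that comes to -6.1 kcal/mol. Then comes a reaction energy in electronic energy between the separate, relaxed molecules of the two sides at M06-2X/def2-TZVP//B3LYP-D3(BJ)/def2-SVP in the gas phase that comes to -11.1 kcal/mol. The remaining level gives a reaction energy in electronic energy between the separate, relaxed molecules of the two sides at ωB97X-D/def2-SVP//B3LYP-D3(BJ)/def2-SVP in the gas phase that comes to -15.6 kcal/mol.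

Now the shifts of the barrier against the geometry's own level, in the same order. As for the dispersion term, at B3LYP-D3(BJ)/def2-SVP, in electronic energy, the D3(BJ) dispersion term lowers the barrier, counted from the separated molecules, by 7.7 kcal/mol. In electronic energy in the gas phase, the change from B3LYP-D3(BJ)/def2-SVP to B3LYP-D3(BJ)/def2-TZVP//B3LYP-D3(BJ)/def2-SVP raises the barrier, counted from the separated molecules, by 3.2 kcal/mol. In electronic energy in the gas phase, the change from B3LYP-D3(BJ)/def2-SVP to M06-2X/def2-TZVP//B3LYP-D3(BJ)/def2-SVP raises the barrier, counted from the separated molecules, by 4.4 kcal/mol. In electronic energy in the gas phase, the change from B3LYP-D3(BJ)/def2-SVP to ωB97X-D/def2-SVP//B3LYP-D3(BJ)/def2-SVP raises the barrier, counted from the separated molecules, by 2.8 kcal/mol.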